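What the forecaster could see on this board were the drawn structures and the list of bonds that change; what it could not see was any number of the calculation. So let us draw what it had. The reactant is `C[Si](C)(C)C/C=[C:7]1\[CH2:9][C:3](=O)[O:1]1`, a four-membered ring with an exocyclic double bond. We go round the ring with labels. O1 is bonded to C3 and to C7, C3 carries the carbonyl oxygen and is bonded to C9, and C9 is a methylene joined to C7. C7 also carries the exocyclic double bond, to a carbon whose side chain ends in the trimethylsilyl group. Two bonds break, C9-C7 and C3-O1. C9-C3 rises to a double bond. O1-C7 rises to a double bond as well. On the right of the arrow we write `C[Si](C)(C)CC=[C:7]=[O:1]`, which holds C7 and O1, and `[CH2:9]=[C:3]=O`, which holds C3 and C9.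

The step drawn here, read from left to right, is a [2+2] cycloreversion of a 4-alkylidene beta-lactone to two ketenes.

The forecaster reasoned that the reverse reaction, two ketenes joining, would have a barrier of its own, and that the fragmentation would have to climb that barrier plus the whole energy of reaction. It thought that the products would gain too little from opening the ring to offset the loss of two bonds. It expected the trimethylsilyl group to lower the barrier by only a little. On this reckoning the forecaster guessed a figure for the barrier. It reasoned that C3-O1 should have stretched furthest at the saddle, being the weaker and more polar bond. It argued that in the forward dimerization the carbon-carbon bond should form first and the carbon-oxygen bond should close last. C9-C7 was expected to be stretched but still bonded. Since the reaction should be strongly uphill, the forecaster expected the saddle to resemble the two separating ketenes, so it should be late.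

Now we turn to the calculation, and to the energies. For everything that stands on the board from here on, the level is ωB97M-V/def2-TZVP//B3LYP-D3(BJ)/def2-SVP in the gas phase and the energies are given in free energy (harmonic, 1 M), unless something else is named; a barrier is counted from the reactant at its lowest located minimum. Beside the arrow we write a reaction energy of 14.1 kcal/mol in free energy (harmonic, 1 M) between the separate, relaxed molecules of the two sides at ωB97M-V/def2-TZVP//B3LYP-D3(BJ)/def2-SVP in the gas phase. For the climb itself we write down a barrier in free energy (harmonic, 1 M) above the reactant at its lowest located minimum at ωB97M-V/def2-TZVP//B3LYP-D3(BJ)/def2-SVP in the gas phase that comes to 49.5 kcal/mol. The blind forecast of 47.0 kcal/mol for the barrier in free energy (harmonic, 1 M) above the reactant at its lowest located minimum at ωB97M-V/def2-TZVP//B3LYP-D3(BJ)/def2-SVP in the gas phase came out 2.5 kcal/mol too low.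

Next we take the carbon-carbon bond of the ring, and the optimised structures give C9-C7 measuring 1.51 Å at the reactant end of the path and C9-C7 measuring 1.68 Å at the transition state. The forecast of 1.85 Å for C9-C7 came out 0.17 Å too long. Moving across the ring, the calculation has C3-O1 measuring 1.39 Å at the reactant end of the path and C3-O1 measuring 2.42 Å at the transition state. The forecast of 2.15 Å for C3-O1 came out 0.27 Å too short.

We want the bond orders and the charges next, and the bond orders are of Wiberg's kind, in the IAO basis and the charges are IAO charges, at B3LYP-D3(BJ)/def2-SVP. The two breaking bonds stand at a C9-C7 bond order of 0.68 at the transition state and a C3-O1 bond order of 0.15. The two bonds on the way to double bonds stand at a C9-C3 bond order of 1.24 and an O1-C7 bond order of 1.46. On the ring oxygen we set side by side O1 with a charge of -0.33 e at the reactant end of the path and O1 with a charge of -0.54 e at the transition state. Its neighbour in the ring gives C7 with a charge of 0.17 e at the reactant end of the path and C7 with a charge of 0.27 e at the transition state. Along the path the bonds change in one stage. Along the path C9-C7 lags behind C3-O1. C9-C7 stands at 33% of its change in bond order at the transition state, and C3-O1 stands at 85% of its change in bond order. On average the two breaking bonds stand at 59% of their change in bond order. As for the look of the saddle point, the blind forecast that the transition state would be late does not hold: the transition state is central.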